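`C[C:9](=[CH2:3])[C:6](F)=[CH2:8].Brc1ccc(C[CH:2]=[O:7])cc1`

Exam question: what does "the barrier" of this step mean, given that one saddle point can be quoted as several different numbers?

The ring in which the bonds change holds six atoms, C3, C9, C6, C8, O7 and C2, and the transition state is endo. The reaction as drawn carries these labels: `C[C:9](=[CH2:3])[C:6](F)=[CH2:8].Brc1ccc(C[CH:2]=[O:7])cc1>>C[C:9]1=[C:6](F)[CH2:8][O:7][C@@H:2](Cc2ccc(Br)cc2)[CH2:3]1`. The step drawn here, read from left to right, is a hetero-Diels-Alder reaction of a diene with a heterodienophile.

Read from the structures, C3 and C8 are the two methylene ends of the fluorinated molecule. C3 sits on C9, which carries the methyl group, and C8 sits on C6, which carries the fluorine. The aldehyde group of the other molecule offers C2 and O7. C3-C2 forms and C8-O7 forms, which closes the ring. C2-O7 drops to a single bond, and C3-C9 and C6-C8 each drop to a single bond. C9-C6 rises to a double bond, so the double bond of the product ring joins the carbons bearing the methyl group and the fluorine.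

What stays open is a matter of numbers. How high does the saddle point stand? From which starting point is that height counted? How far does it move between levels of theory on the same geometries? And where does the step end?

What follows is electronic energy at ωB97M-V/def2-TZVP on geometries from B3LYP-D3(BJ)/def2-SVP in the gas phase, with each barrier counted from the separated molecules, wherever nothing else is named. The step then has a barrier that comes to 27.0 kcal/mol above the separated molecules, in electronic energy at ωB97M-V/def2-TZVP//B3LYP-D3(BJ)/def2-SVP in the gas phase.

Two partners offer two starting points for the count: the separated molecules, and the complex that they form. The second count gives a barrier that comes to 29.0 kcal/mol above the complex of the two partners, in electronic energy at ωB97M-V/def2-TZVP//B3LYP-D3(BJ)/def2-SVP in the gas phase. How far apart do the two zeros lie? Counted from the complex of the two partners the barrier in electronic energy at B3LYP-D3(BJ)/def2-SVP in the gas phase is 3.7 kcal/mol higher than counted from the separated molecules. The depth of the complex is no sharp number here: in a double-zeta basis close partners borrow each other's basis functions, and that lowers both the complex and the transition state by a few kcal/mol against the separated molecules.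

Now the geometries stay as they are, and the energy calculation alone changes. What does each level give? On the geometries optimised at B3LYP-D3(BJ)/def2-SVP, the saddle point's and those of the minima on both sides, the barrier in electronic energy above the separated molecules in the gas phase comes to 20.6 kcal/mol at B3LYP-D3(BJ)/def2-SVP, 23.3 kcal/mol at M06-2X/6-31G(d), 27.5 kcal/mol at M06-2X/def2-TZVP and 27.0 kcal/mol at ωB97M-V/def2-TZVP. Two of these levels also come with a shift against the level of the geometries. In one case, going from B3LYP-D3(BJ)/def2-SVP to M06-2X/6-31G(d)//B3LYP-D3(BJ)/def2-SVP, in electronic energy in the gas phase, raises the barrier, counted from the separated molecules, by 2.7 kcal/mol. In the other, going from B3LYP-D3(BJ)/def2-SVP to M06-2X/def2-TZVP//B3LYP-D3(BJ)/def2-SVP, in electronic energy in the gas phase, raises the barrier, counted from the separated molecules, by 6.9 kcal/mol.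

Where does the step lead? The path shows a -22.4 kcal/mol reaction energy between the minima at the two ends of the path, in electronic energy at B3LYP-D3(BJ)/def2-SVP in the gas phase. The calculation also yields a -23.3 kcal/mol reaction energy between the minima at the two ends of the path, in electronic energy at ωB97M-V/def2-TZVP//B3LYP-D3(BJ)/def2-SVP in the gas phase.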